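`CC[S@@:7](=O)[O:3][CH2:1][C:8]#[C:4]CC(=O)OC`

We begin at the board with the ring of five reacting atoms at the saddle point, S7, O3, C1, C8 and C4, and we write the step as drawn beside it: `CC[S@@:7](=O)[O:3][CH2:1][C:8]#[C:4]CC(=O)OC>>CC[S@@:7](=O)(=[O:3])[C:4](CC(=O)OC)=[C:8]=[CH2:1]`.

On the left, O3 links S7 to C1, C1 is attached to C8, and C8 holds the triple bond to C4. S7 also carries the ethyl group and a second oxygen, and C4 carries the side chain that ends in the ester group. Reading across the arrow, C4-S7 closes as the new bond and C1-O3 breaks. C8-C1 rises to a double bond, and O3-S7 rises to a double bond. C4-C8 goes from a triple bond as drawn to a double bond.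

The step drawn here, read from left to right, is a [2,3] rearrangement of a propargyl sulfinate to an allenyl sulfone.

The saddle point and the minima on both sides of it are optimised at B3LYP-D3(BJ)/def2-SVP in the gas phase, and every other level here is a single point on those structures. How high does this saddle point stand? How far does that number differ from level to level?

For all that follows, unless the sentence names something else, read every energy as electronic energy at B3LYP-D3(BJ)/def2-SVP in the gas phase and every barrier as measured from the reactant at its lowest located minimum.

We take the shifts one name at a time. For our first single point, in electronic energy in the gas phase, the change from B3LYP-D3(BJ)/def2-SVP to B3LYP/6-31G(d)//B3LYP-D3(BJ)/def2-SVP raises the barrier, counted from the reactant at its lowest located minimum, by 2.0 kcal/mol. Now a second name goes on the board, and in electronic energy in the gas phase, the change from B3LYP-D3(BJ)/def2-SVP to M06-2X/6-311+G(d,p)//B3LYP-D3(BJ)/def2-SVP raises the barrier, counted from the reactant at its lowest located minimum, by 2.5 kcal/mol. With that functional on its other basis set, in electronic energy in the gas phase, the change from B3LYP-D3(BJ)/def2-SVP to M06-2X/6-31G(d)//B3LYP-D3(BJ)/def2-SVP raises the barrier, counted from the reactant at its lowest located minimum, by 2.4 kcal/mol. A third name comes next, and in electronic energy in the gas phase, the change from B3LYP-D3(BJ)/def2-SVP to ωB97X-D/6-311+G(d,p)//B3LYP-D3(BJ)/def2-SVP moves the barrier, counted from the reactant at its lowest located minimum, by 0.8 kcal/mol: the two values count as about the same. On the other basis set of that name, in electronic energy in the gas phase, the change from B3LYP-D3(BJ)/def2-SVP to ωB97X-D/def2-TZVP//B3LYP-D3(BJ)/def2-SVP lowers the barrier, counted from the reactant at its lowest located minimum, by 4.8 kcal/mol.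

Then the barriers themselves, in that same order, with the structures' own level at the head: keeping the structures of the saddle point and of the minima on both sides as B3LYP-D3(BJ)/def2-SVP gave them, the barrier in electronic energy above the reactant at its lowest located minimum in the gas phase is 32.9 kcal/mol at B3LYP-D3(BJ)/def2-SVP, 34.9 kcal/mol at B3LYP/6-31G(d), 35.4 kcal/mol at M06-2X/6-311+G(d,p), 35.3 kcal/mol at M06-2X/6-31G(d), 33.7 kcal/mol at ωB97X-D/6-311+G(d,p) and 28.1 kcal/mol at ωB97X-D/def2-TZVP.

What about the two ends of the step, the sulfinate and the sulfone? Going down the same column, the calculation has a reaction energy of -0.8 kcal/mol in electronic energy between the reactant and the product, each at its lowest located minimum at B3LYP-D3(BJ)/def2-SVP in the gas phase. Beneath it we write a reaction energy of -2.6 kcal/mol in electronic energy between the reactant and the product, each at its lowest located minimum at B3LYP/6-31G(d)//B3LYP-D3(BJ)/def2-SVP in the gas phase. Then come a reaction energy of 0.4 kcal/mol in electronic energy between the reactant and the product, each at its lowest located minimum at M06-2X/6-311+G(d,p)//B3LYP-D3(BJ)/def2-SVP in the gas phase and a reaction energy of -1.0 kcal/mol in electronic energy between the reactant and the product, each at its lowest located minimum at M06-2X/6-31G(d)//B3LYP-D3(BJ)/def2-SVP in the gas phase. At the foot of the column stand a reaction energy of -3.2 kcal/mol in electronic energy between the reactant and the product, each at its lowest located minimum at ωB97X-D/6-311+G(d,p)//B3LYP-D3(BJ)/def2-SVP in the gas phase and a reaction energy of -14.3 kcal/mol in electronic energy between the reactant and the product, each at its lowest located minimum at ωB97X-D/def2-TZVP//B3LYP-D3(BJ)/def2-SVP in the gas phase.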